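`C[C:7]([CH:2]=[CH2:8])=[CH2:1].O=C[C:6](Br)=[CH2:4]`

Question: what does exchanging the methyl group on C7 for fluorine do to the barrier and the transition state of this Diels-Alder step?

The methyl member starts from the diene `[CH2:8]=[CH:2][C:7](=[CH2:1])C`, the fluoro member from the diene `[CH2:8]=[CH:2][C:7](=[CH2:1])F`, and both meet the same dienophile, `[CH2:4]=[C:6](Br)C=O`. On the dienophile, C6 bears the bromine and the aldehyde group, and C4 is a methylene end. C1-C4 and C8-C6 form as new bonds and close a ring of six atoms. C2-C7 rises to a double bond, and C8-C2, C7-C1 and C6-C4 each drop to a single bond. The varied group sits on C7, which forms no new bond to the dienophile, and C7 is bonded directly to C1, a terminus of the diene.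

The forecaster reasoned that the comparison would reduce to what the group on C7 would do to the diene. It thought methyl would act as a mild donor and lift the highest occupied orbital of the diene. The forecaster expected fluorine to push in density through a lone pair and to pull electrons inductively, with a net effect close to neutral. The forecaster argued that the carbon-fluorine dipole would add a small electrostatic cost near the carbonyl and the carbon-bromine bond. It also expected a small penalty for twisting the fluoro diene into the s-cis form. The forecaster concluded that the methyl member would have the lower barrier, and it guessed the size of the gap.

What follows is electronic energy at ωB97M-V/def2-TZVP on geometries from B3LYP-D3(BJ)/def2-SVP in the gas phase wherever nothing else is named, with each barrier counted from the separated molecules. On the direction of the effect, the blind forecast that the methyl member would have the lower barrier holds: the barrier in electronic energy above the separated molecules at ωB97M-V/def2-TZVP//B3LYP-D3(BJ)/def2-SVP in the gas phase for the fluoro member, 16.1 kcal/mol, is higher than that for the methyl member, 14.5 kcal/mol. The barrier in electronic energy above the separated molecules at ωB97M-V/def2-TZVP//B3LYP-D3(BJ)/def2-SVP in the gas phase of the fluoro member lies 1.6 kcal/mol above that of the methyl member. The blind forecast of 1.5 kcal/mol for the gap by which the methyl member would lie below the other, both barriers taken in electronic energy above the separated molecules at ωB97M-V/def2-TZVP//B3LYP-D3(BJ)/def2-SVP in the gas phase, came out 0.1 kcal/mol too small, which counts as a hit.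

Now to the transition state of each member. The bond orders are of Wiberg's kind, in the IAO basis and the charges are IAO charges, at B3LYP-D3(BJ)/def2-SVP. The group on C7 stands beside C1. The bond to ask about next is C1-C4, set against C8-C6 at the other end of the diene. C1-C4 is further along than C8-C6 at the transition state of the methyl member, and at the transition state of the fluoro member, C8-C6 is less advanced than C1-C4. At the atom beside the group, the charge on C1 at the transition state of the fluoro member, -0.29 e, is more negative than that at the transition state of the methyl member, -0.25 e. For the remaining measures, the two members are about the same in the mean share of their change in bond order that the two forming bonds have made, the charge on C8, the charge on C6, the charge on C4 and the synchronicity, all at the transition state. The transition state is early in both members.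

At the product end of the step, the reaction energy in electronic energy between the separate, relaxed molecules of the two sides at ωB97M-V/def2-TZVP//B3LYP-D3(BJ)/def2-SVP in the gas phase for the methyl member, -49.9 kcal/mol, and that for the fluoro member, -49.3 kcal/mol, are about the same. Last, the barrier in electronic energy above the separated molecules at B3LYP-D3(BJ)/def2-SVP in the gas phase for the methyl member, 6.4 kcal/mol, is lower than that for the fluoro member, 8.2 kcal/mol.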